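What sits on and next to the reacting atoms? The reaction as drawn is `c1ccc([C:6]2=[CH:3][C:10](=[O:8])[C:2](=[O:4])[N:9]2c2ccoc2)cc1>>c1ccc(/[C:6]([CH:3]=[C:10]=[O:8])=[N:9]\c2ccoc2)cc1.[C-:2]#[O+:4]`. A phenyl group stands on C6, a hydrogen on C3, and a furan ring on N9, bonded through a ring carbon that has no bond to the ring oxygen. The step drawn here, read from left to right, is a loss of carbon monoxide from a pyrrole-2,3-dione to an imidoylketene.

What does the reactant look like around those atoms? Its central ring has five members, one nitrogen and four carbons. Within that ring, N9 is bonded to C2 and C6, and C2 is bonded to C10. Both of these carbons are carbonyl carbons, with O4 on C2 and O8 on C10. C3 and C6 share the double bond of the ring.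

Which bonds break? Two of them: N9-C2 and C2-C10. Both belong to C2, whose one remaining partner is O4.

What do the products look like? C2 and O4 leave as `[C-:2]#[O+:4]`, drawn with a triple bond, a negative formal charge on C2 and a positive one on O4. The other product, `[O:8]=[C:10]=[CH:3]/[C:6](=[N:9]/c1ccoc1)c1ccccc1`, is an open chain. In that chain, N9-C6 rises to a double bond. C3-C6 drops to a single bond. C10-C3 rises to a double bond, and C10 then has two neighbours, C3 and O8, each joined to it by a double bond.

As its zero a barrier has the reactant at its lowest located minimum; one level serves throughout, B3LYP-D3(BJ)/def2-SVP, and the energies are electronic; every structure stays as optimised in the gas phase; a solvent model changes the energy alone. In the gas phase this step's barrier is 41.1 kcal/mol; in a conductor-like polarizable continuum model of toluene it is 43.5 kcal/mol: a change of +2.4 kcal/mol. Among the steps counted for the class, 245 in all, the shifts centre on a median of +2.8 kcal/mol, with eight of ten inside +2.1 kcal/mol to +3.2 kcal/mol; this step, itself counted, lies within that span. As for a further step of this class, the barrier in the conductor-like model of toluene is estimated as the one in the gas phase plus 2.8 kcal/mol; that estimate has a margin of 0.7 kcal/mol, the farthest that the span runs from its median; what the margin covers is the shift's spread among the counted steps, not a model's error. For the step at hand, 41.1 kcal/mol plus 2.8 kcal/mol gives 43.9 kcal/mol, and the calculation in the conductor-like model of toluene has 43.5 kcal/mol; the two lie 0.4 kcal/mol apart, inside the margin; had nothing been added, 2.4 kcal/mol would lie between the two.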